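Before any energy is trusted, what do the drawn structures themselves say? The diene `CO/[CH:5]=[CH:7]/[CH:9]=[CH:1]/C` carries a methoxy group on C5 and a methyl group on C1, the two ends of its four-carbon chain. The other reactant, `O=C/[CH:6]=[CH:2]/Cl`, has a formyl group on C6 and a chlorine atom on C2. In the product `CO[C@H:5]1[CH:7]=[CH:9][C@@H:1](C)[C@H:6](C=O)[C@H:2]1Cl` a six-membered carbocycle is drawn. To get there, C1-C6 forms and C5-C2 forms. C1-C9, C7-C5 and C6-C2 each drop to a single bond, and C9-C7 rises to a double bond. The methyl-bearing carbon is thus joined to the formyl-bearing carbon, and the methoxy-bearing carbon to the chlorine-bearing one.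

What is the shape at the top of the path? At the saddle point the reacting atoms form a ring of six atoms, the diene is s-cis, and the approach is exo. This saddle point and the minima on both sides were optimised at B3LYP-D3(BJ)/def2-SVP in the gas phase; every other level named below is a single point on those structures.

How high is the barrier, and how much of the answer belongs to the level at which it is asked? A convention has to be fixed at this point: what follows is electronic energy at B3LYP-D3(BJ)/def2-SVP in the gas phase wherever nothing else is named, with each barrier counted from the separated molecules.

The sceptic's next demand is the shifts, one level at a time. The opening question keeps the geometry's own method and exchanges the basis set: set against B3LYP-D3(BJ)/def2-SVP, B3LYP-D3(BJ)/def2-TZVP//B3LYP-D3(BJ)/def2-SVP raises the barrier, counted from the separated molecules, by 4.1 kcal/mol, both in electronic energy in the gas phase. What does the second family of levels do? For one of its two levels, set against B3LYP-D3(BJ)/def2-SVP, M06-2X/6-31G(d)//B3LYP-D3(BJ)/def2-SVP raises the barrier, counted from the separated molecules, by 2.2 kcal/mol, both in electronic energy in the gas phase. For the other, set against B3LYP-D3(BJ)/def2-SVP, M06-2X/def2-TZVP//B3LYP-D3(BJ)/def2-SVP raises the barrier, counted from the separated molecules, by 6.3 kcal/mol, both in electronic energy in the gas phase. And the third family? In the calculation, set against B3LYP-D3(BJ)/def2-SVP, ωB97X-D/6-311+G(d,p)//B3LYP-D3(BJ)/def2-SVP raises the barrier, counted from the separated molecules, by 5.8 kcal/mol, both in electronic energy in the gas phase. For the remaining level, set against B3LYP-D3(BJ)/def2-SVP, ωB97X-D/def2-TZVP//B3LYP-D3(BJ)/def2-SVP raises the barrier, counted from the separated molecules, by 8.5 kcal/mol, both in electronic energy in the gas phase.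

Which barriers stand behind these shifts? In the same order of levels, the barrier in electronic energy above the separated molecules in the gas phase, always with the saddle point and the minima on both sides as optimised at B3LYP-D3(BJ)/def2-SVP, comes to 12.3 kcal/mol at B3LYP-D3(BJ)/def2-SVP, 16.5 kcal/mol at B3LYP-D3(BJ)/def2-TZVP, 14.5 kcal/mol at M06-2X/6-31G(d), 18.6 kcal/mol at M06-2X/def2-TZVP, 18.1 kcal/mol at ωB97X-D/6-311+G(d,p) and 20.8 kcal/mol at ωB97X-D/def2-TZVP.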